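`CC[C:2]#[N+:6][CH2-:5].COC(=O)[C:1]#[N:3]`

An ethyl group sits on C2 and an ester group on C1 in the reaction `CC[C:2]#[N+:6][CH2-:5].COC(=O)[C:1]#[N:3]>>CC[C:2]1=[N:6][CH2:5][N:3]=[C:1]1C(=O)OC`. The step drawn here, read from left to right, is a 1,3-dipolar cycloaddition of a nitrile ylide to a nitrile. The nitrile ylide `[CH2-:5][N+:6]#[C:2]CC` is a chain of three reacting atoms: C2 at one end, the central nitrogen N6 with the formal positive charge, and the methylene end C5 with the formal negative charge. As drawn, C2 and N6 share a triple bond, and N6 and C5 a single bond. The nitrile `COC(=O)[C:1]#[N:3]` is a methyl ester whose carbonyl carbon is bonded to the cyano group; C1 is the cyano carbon and N3 the terminal nitrogen. The product side holds one neutral molecule, `CC[C:2]1=[N:6][CH2:5][N:3]=[C:1]1C(=O)OC`, a five-membered ring of three carbons and two nitrogens. Two new bonds stand in it: C2-C1 joins the ethyl-bearing carbon to the cyano carbon, and C5-N3 joins the methylene carbon to the cyano nitrogen. No bond is gone outright. C1-N3, triple in the reactant, is a double bond in the product, and C2 and N6 now share a double bond.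

The two levels differ in how the energy is computed, not in the structures: the geometries are those of B3LYP-D3(BJ)/def2-SVP; each reaction energy is taken between the separate, relaxed molecules of the two sides; the comparison is of electronic energies in the gas phase. The reaction energy of this step is -69.4 kcal/mol at B3LYP-D3(BJ)/def2-SVP, -72.8 kcal/mol at ωB97M-V/def2-TZVP; the shift is -3.4 kcal/mol. Within the class, over 39 counted steps, the shift has a median of -2.9 kcal/mol, eight of ten from -3.7 kcal/mol to -2.3 kcal/mol; this step is among those counted and lies inside that span. Given a further step of the class, the estimate of the reaction energy at ωB97M-V/def2-TZVP is the value at B3LYP-D3(BJ)/def2-SVP less 2.9 kcal/mol, give or take 0.8 kcal/mol, as far as that span reaches from the median; the margin tells how well the one level can stand in for the other in this class, not how accurate either is. Worked on this step, -69.4 kcal/mol less 2.9 kcal/mol makes -72.3 kcal/mol; at ωB97M-V/def2-TZVP the calculation gives -72.8 kcal/mol; the two values lie 0.5 kcal/mol apart, inside the margin.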